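Let us begin with what the forecaster could see: the structures, the bonds that change, the level of calculation and the question. What it could not see is any computed number. We put the step on the board as it saw it: `O=C1CCCN1CCCN1CCN(c2cccc[c:7]2[O-:8])CC1.C[CH2:6][Br:2]>>C[CH2:6][O:8][c:7]1ccccc1N1CCN(CCCN2CCCC2=O)CC1.[Br-:2]`. The drawing shows an SN2 attack on an alkyl halide by an aryloxide.

Look at the substrate first. O8 carries the negative charge and is bonded to the ring carbon C7. On the carbon next to the oxygen, the aryl ring bears a six-membered ring with two nitrogens, and a chain of three carbons joins that ring to a lactam. In the bromoethane, C6 carries Br2 and a methyl group. As drawn, O8-C6 forms and C6-Br2 breaks.

The forecaster pictured O8 attacking C6 opposite Br2. It reasoned that the ring would spread the charge on O8 and make this oxygen a moderate attacker. It expected the methyl group on C6 to add a penalty of its own. The forecaster argued that the barrier would be counted from partners bound together by attraction. From these points the forecaster judged how high the barrier should be. It reasoned that a good leaving group and a strong new carbon-oxygen bond would make the step clearly exothermic. It expected C6-Br2 to be clearly stretched at the transition state and O8-C6 to be well beyond its final length.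

Now we turn to the calculation. The neural network potential OrbMol v2 gave energies and geometries alike. Barriers are measured from the complex of the two partners and given as gas-phase electronic energy, unless said otherwise. How high does the saddle point stand? The calculation finds a barrier that comes to 14.7 kcal/mol. The blind forecast of 13.0 kcal/mol for the barrier turned out 1.7 kcal/mol too low. Only one starting conformer was followed.

Now the geometry of that saddle point. Across O8, C6 and Br2 we read an angle O8-C6-Br2 of 161° at the transition state. Concerning the bond to bromine, the reactant has C6-Br2 at 1.98 Å at the reactant end of the path, and the saddle point has C6-Br2 at 2.45 Å at the transition state. The forecast of 2.32 Å for C6-Br2 turned out 0.13 Å too short.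

GFN2-xTB supplied the Wiberg bond orders and the charges. The same saddle point carries a bond order of 0.50 for C6-Br2 at the transition state and a bond order of 1.30 for C7-O8. On the two partners, the substrate has given up charge at the transition state, and the bromoethane has taken up charge at the transition state.

That leaves the new bond on our board. The product has O8-C6 at 1.45 Å at the product end of the path. At the saddle point we write down a bond order of 0.30 for O8-C6 at the transition state and O8-C6 at 2.07 Å at the transition state. The forecast of 2.04 Å for O8-C6 turned out 0.03 Å too short. The potential was trained to reproduce ωB97M-V/def2-TZVPD results.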